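Two groups stand on the tetrazole ring of `CC(C)c1ccccc1-[c:1]1[n:4][n:2][n:6](C)[n:5]1`: an aryl group on the carbon C1 and a methyl group on the nitrogen N6. The aryl group is a benzene ring that carries an isopropyl group in the ortho position, on the ring carbon next to the one joined to C1. The tetrazole ring has five atoms, one carbon and four nitrogens. The labelled structure is `CC(C)c1ccccc1-[c:1]1[n:4][n:2][n:6](C)[n:5]1`. Going round the ring from C1, the atoms run N4, N2, N6, N5, and N5 is bonded back to C1. The carbon C1 thus lies between N4 and N5, and the methyl-bearing N6 lies between N2 and N5. The reactant as drawn carries no formal charges.

The whole change is written `CC(C)c1ccccc1-[c:1]1[n:4][n:2][n:6](C)[n:5]1>>CC(C)c1ccccc1[C:1]#[N+:5][N-:6]C.[N:4]#[N:2]`. The ring opens as C1-N4 and N6-N2 break. The neighbouring ring atoms N2 and N4 leave as dinitrogen, `[N:4]#[N:2]`, in which N2-N4 is a triple bond. The three remaining ring atoms stay bonded as an open chain in the nitrile imine `C[N-:6][N+:5]#[C:1]c1ccccc1C(C)C`. In this product, C1-N5 is drawn as a triple bond, N5 carries a formal positive charge and N6 a formal negative charge. The aryl group stays on C1, with its isopropyl group still ortho to that carbon. The methyl group stays on N6. The aryl group and the methyl group therefore stand at opposite ends of the chain of C1, N5 and N6.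

A card of this reaction's class is counted over 39 reactions that we have computed ourselves, each with a path that joins its two ends; each is, as drawn, a loss of dinitrogen from a 2,5-disubstituted tetrazole to a nitrile imine; all of them have an acceptor group, an alkyl group or a substituted alkyl group as their varied group; this reaction, of which the same holds, is not among them. At ωB97M-V/def2-TZVP//B3LYP-D3(BJ)/def2-SVP in the gas phase, all energies are electronic; a barrier counts from the minimum at the reactant end of the path. The card's median barrier, 51.5 kcal/mol, serves as the estimate for this reaction; eight of ten of the card's barriers lie between 45.7 kcal/mol and 52.9 kcal/mol. With each member left out in turn, the median of the others misses its barrier by 2.3 kcal/mol on the mean and comes within two kcal/mol for 79% of them. For this reaction the calculation gives a barrier of 49.3 kcal/mol. Against the card's middle eight tenths this barrier lies inside the span. The estimate is 2.2 kcal/mol too high; this miss is about as large as the card's mean error, 2.3 kcal/mol. At the saddle point, for C1-N4 eight of ten of the card's reactions have 1.78 Å to 1.83 Å; their median, the estimate, is 1.81 Å, and the calculation gives 1.83 Å, 0.02 Å from it; for N6-N2 eight of ten of the card's reactions have 2.13 Å to 2.26 Å; their median, the estimate, is 2.16 Å, and the calculation gives 2.10 Å, 0.06 Å from it. By how far its bonds have changed, this is a late transition state.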